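Let us start with what is drawn on the board. On one side we have `C[N:2]=[C:6]=O`: N2 bears a methyl group and is doubly bonded to C6, and C6 is doubly bonded to an oxygen as well. On the other side we have `C[C:7](C)=[CH:4]N`: C7 bears two methyl groups, and its neighbour C4 bears one hydrogen and an amino group. The product is `C[N:2]1[C:6](=O)[C:7](C)(C)[CH:4]1N`, a ring of four atoms with a carbonyl group at C6. To get there, C6-C7 forms and N2-C4 forms. C7-C4 drops to a single bond, and N2-C6 drops to a single bond too.

What would one say from the structures alone? The forecaster reasoned that the amino group on C4 pushes electron density through the double bond onto C7. It reasoned that C6, placed between a nitrogen and an oxygen, is the electrophilic site. C7 should therefore reach for C6, and a charge-separated arrangement would build up. The forecaster pictured positive character at C4, supported by the amino group, with negative charge on N2 spread onto the oxygen. N2 was expected to close onto C4 only once that charge separation had developed. The forecaster assumed that such an arrangement would be no true minimum without a solvent around it, so it expected one saddle point with a pause behind it. The forecaster thought the saddle point would belong to the carbon-carbon event and should therefore come early. For the cost, it reasoned that a push-pull pair of this kind should pay a real price but not a steep one.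

Now we walk along the path. Two conventions before any number: energies are given in electronic energy at B3LYP-D3(BJ)/def2-SVP in the gas phase, unless something else is named, and a barrier is counted from the complex of the two partners, and bond orders are Wiberg bond orders in the IAO basis.

We look at the two distances between the partners near the start of the stretch: at 1% of the stretch of the path in which the bonds change the electronic energy at B3LYP-D3(BJ)/def2-SVP in the gas phase is 12.8 kcal/mol above the complex of the two partners, with C6-C7 at 2.48 Å (bond order 0.09), N2-C4 at 2.87 Å (0.01).

Next we ask where the top of the path lies. The calculation places a 22.7 kcal/mol barrier in electronic energy above the complex of the two partners at B3LYP-D3(BJ)/def2-SVP in the gas phase. On the same geometries the second method gives a 21.3 kcal/mol barrier in electronic energy above the complex of the two partners at ωB97M-V/def2-TZVP//B3LYP-D3(BJ)/def2-SVP in the gas phase. As for the height, the blind forecast of 12.0 kcal/mol for the barrier in electronic energy above the complex of the two partners at B3LYP-D3(BJ)/def2-SVP in the gas phase lies 10.7 kcal/mol under the calculated value.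

On the path itself, the transition state comes at 40% of the stretch of the path in which the bonds change. The blind forecast that the transition state would be early does not hold: judged by how far the bond changes have come, the transition state is central.

We move on to the middle of the stretch and look again at both new contacts of the ring: at 50% of the stretch of the path in which the bonds change the electronic energy at B3LYP-D3(BJ)/def2-SVP in the gas phase is 21.9 kcal/mol above the complex of the two partners, with C6-C7 at 1.63 Å (bond order 0.75), N2-C4 at 2.41 Å (0.17).

What does that mean for the sequence of the two bonds? For the carbon-carbon contact, C6-C7 reaches half of its change at 28% of the stretch of the path in which the bonds change, and for the ring closure, N2-C4 reaches half of its change at 72% of that stretch. Concerning the sequence, the blind forecast that C6-C7 would change before N2-C4 along the path holds: along the path N2-C4 lags behind C6-C7.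

That leaves the form of the path as a whole, where the forecast that the path would run in two stages holds: the path runs in two stages through a single transition state, with no minimum between them.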